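The forecaster saw the structures, the bonds that change, the level and the medium, and it saw no number of the calculation. The step as drawn is `COc1ccc([C:9]2=[CH:6][C:8](=O)[C@H:1]2C#N)cc1>>COc1ccc(/[C:9]([CH:6]=[C:8]=O)=[CH:1]/C#N)cc1`. The step drawn here, read from left to right, is an electrocyclic ring opening of a cyclobutenone to a vinylketene. The left-hand structure holds a four-membered ring that bears a carbonyl group, a cyano group and a para-methoxyphenyl ring. Around that ring the atoms run C9, C6, C8, C1 and back to C9. C8 is the carbonyl carbon, C1 is the saturated carbon with the cyano group and one hydrogen, and C9 carries the aryl ring and a double bond to C6. Reading from left to right, C8-C1 breaks, C8-C6 rises to a double bond, C9-C1 rises to a double bond and C6-C9 drops to a single bond. In the drawn product, C8 is the central carbon of a ketene unit, and the cyano group stands on a carbon of the new double bond to C9. What remains open is the height of the barrier and the look of the saddle point.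

The forecaster reasoned that the groups on the ring should ease the opening. The forecaster thought that the cyano group on C1 would stabilise the radical-like or anionic character developing at that carbon. It reasoned that the para-methoxyphenyl ring on C9 would donate into the electron-poor terminus as the breaking bond lengthened. The forecaster argued that loss of the four-membered ring would also help. The forecaster inferred its figure for the barrier from these points taken together. The forecaster expected the breaking bond at the saddle point to be stretched past a normal single bond and still short of full separation. The forecaster assumed that the electronic reorganisation would be concerted and synchronous, so the transition state should stand in the middle of the path.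

The path has a single stage. Its summit has a single imaginary frequency of 464i cm-1. As to the convention of the energies, barriers are counted from the minimum at the reactant end of the path; unless something else is named they are given in electronic energy, in the gas phase, at ωB97M-V/def2-TZVP//B3LYP-D3(BJ)/def2-SVP. In the calculation, the climb comes out as a 23.8 kcal/mol barrier in electronic energy above the minimum at the reactant end of the path at ωB97M-V/def2-TZVP//B3LYP-D3(BJ)/def2-SVP in the gas phase. The blind forecast of 26.0 kcal/mol for the barrier in electronic energy above the minimum at the reactant end of the path at ωB97M-V/def2-TZVP//B3LYP-D3(BJ)/def2-SVP in the gas phase came out 2.2 kcal/mol too high. The step as a whole comes to a -1.8 kcal/mol reaction energy in electronic energy between the minima at the two ends of the path at ωB97M-V/def2-TZVP//B3LYP-D3(BJ)/def2-SVP in the gas phase.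

The next question is the breaking bond. The optimised structures give C8-C1 at 1.60 Å at the reactant end of the path, set against C8-C1 at 2.17 Å at the transition state. The forecast of 2.10 Å for C8-C1 came out 0.07 Å too short, which counts as a hit.

There remains the question of how each bond has moved along the path. For this question, charges are IAO charges and bond orders are Wiberg bond orders in the IAO basis, at B3LYP-D3(BJ)/def2-SVP. The calculation places C8-C1 with a bond order of 0.36 at the transition state and C8-C6 with a bond order of 1.32. Beside these stand C9-C1 with a bond order of 1.18 and C6-C9 with a bond order of 1.39. C8-C1 has covered 62% of the way to its product bond order. The blind forecast that the transition state would be central does not hold: the transition state is late.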